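What has to be made and what has to be broken in `FC(F)(F)/[CH:4]=[CH:8]/[CH:6]=[CH2:9].Fc1cc(F)cc(C[CH:5]=[O:3])c1>>Fc1cc(F)cc(C[C@H:5]2[CH2:9][CH:6]=[CH:8][C@@H:4](C(F)(F)F)[O:3]2)c1`? Two bonds form, C9-C5 and C4-O3. C5-O3 drops to a single bond, C6-C8 rises to a double bond, and C9-C6 and C8-C4 each drop to a single bond. The product holds a ring of six atoms: O3, C4, C8, C6, C9 and C5.

As drawn, from left to right, this step is a hetero-Diels-Alder reaction of a diene with a heterodienophile.

At the saddle point between the two ends the reacting atoms form a ring, and its shape is endo. A sceptic wants three things known before trusting any figure for it. How high is that saddle point? Which kind of energy is meant when somebody says the barrier? And where does the step end?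

A number needs its setting named. The setting, unless another is named: electronic energy, ωB97M-V/def2-TZVP//B3LYP-D3(BJ)/def2-SVP, the gas phase, with a barrier measured from the separated molecules. The calculation gives the step a barrier that comes to 24.7 kcal/mol in electronic energy above the separated molecules at ωB97M-V/def2-TZVP//B3LYP-D3(BJ)/def2-SVP in the gas phase.

Is a bare electronic energy the quantity to quote? Each kind of energy asks for its own number, so the kinds have to be walked through in order, starting from this one. The vibrations have to be counted somewhere. With the zero-point term included, the step has a barrier that comes to 27.1 kcal/mol in electronic energy with zero-point energy above the separated molecules at ωB97M-V/def2-TZVP//B3LYP-D3(BJ)/def2-SVP in the gas phase.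

What does the enthalpy say? Here the calculation finds a barrier that comes to 26.0 kcal/mol in enthalpy above the separated molecules at ωB97M-V/def2-TZVP//B3LYP-D3(BJ)/def2-SVP in the gas phase.

Free energy is the next thing to ask about. In its harmonic form, the step shows a barrier that comes to 42.2 kcal/mol in free energy (harmonic, 1 atm) above the separated molecules at ωB97M-V/def2-TZVP//B3LYP-D3(BJ)/def2-SVP in the gas phase.

Does the handling of the low modes matter? With those modes treated after Grimme, the same saddle point carries a barrier that comes to 42.9 kcal/mol in free energy (low modes after Grimme, 1 atm) above the separated molecules at ωB97M-V/def2-TZVP//B3LYP-D3(BJ)/def2-SVP in the gas phase.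

One question remains, the standard state. The standard state of a free energy is the reference at which each species is taken to stand, a fixed concentration for a dissolved molecule in place of a fixed gas pressure. On that reference, the harmonic treatment brings a barrier that comes to 40.3 kcal/mol in free energy (harmonic, 1 M) above the separated molecules at ωB97M-V/def2-TZVP//B3LYP-D3(BJ)/def2-SVP in the gas phase. The treatment after Grimme brings a barrier that comes to 41.0 kcal/mol in free energy (low modes after Grimme, 1 M) above the separated molecules at ωB97M-V/def2-TZVP//B3LYP-D3(BJ)/def2-SVP in the gas phase.

All of these figures describe one and the same saddle point. Where does the step lead?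

The step ends with a reaction energy of -20.4 kcal/mol in electronic energy between the minima at the two ends of the path at ωB97M-V/def2-TZVP//B3LYP-D3(BJ)/def2-SVP in the gas phase. The calculation also yields a reaction energy of -16.7 kcal/mol in electronic energy between the minima at the two ends of the path at B3LYP-D3(BJ)/def2-SVP in the gas phase.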